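Begin with the bonds you have to make and break, and read them off this drawing: `c1([N+]([O-])=O)c(N(C[CH:3]=[CH2:4])C(Cn2nc(C)cc(Cc3ccc(cc3)F)c2=O)=O)[c:2]cc(Br)c1>>c1(ccc(cc1)F)Cc1c(n(nc(C)c1)CC(=O)N1C[CH:3][CH2:4][c:2]2cc(cc(c21)[N+](=O)[O-])Br)=O`. What has to form? One new bond, C4-C2. What has to break? Nothing outright, as no bond is lost here. But C4-C3, a double bond in the reactant, turns into a single bond in the product.

Now look at what sits around these atoms. C2 is the radical carbon of the benzene ring, and its ring neighbour carries the amide nitrogen. That nitrogen also carries the allyl group, with C3 as the inner alkene carbon and C4 as the terminal one. The two ring carbons two positions from C2 bear the nitro group and the bromine. In the product, C3 is the radical carbon.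

In kind, the step is an attack of an aryl radical on an allyl group that closes a six-membered ring.

So how far apart are C4 and C2 in the transition structure, and what has happened to the alkene there? The transition state shows a C4-C2 separation of 2.35 Å at the transition state, with C4-C3 of length 1.35 Å at the saddle. What do you set those lengths against? The alkene shows C4-C3 of length 1.33 Å at the start of the path. The two single bonds give C4-C3 of length 1.49 Å in the path's last minimum and a C4-C2 distance of 1.51 Å at the path's end.

How high is the climb, and where does the step finish? For the energies, the zero is the reactant-side minimum, with gas-phase free energy (Grimme's treatment of low modes, 1 atm and 298 K). The origin of geometries and energies is OrbMol v2, which is a neural network potential. The calculation gives this closure a barrier of 3.2 kcal/mol. For the whole step you get a reaction energy that comes to -39.0 kcal/mol from start to end of the path. One initial conformer stands behind the barrier. The potential was built to copy ωB97M-V/def2-TZVPD.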